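`C[C@@H:4](c1ccoc1)[OH:9].C1CC[C:8](=[O:2])C1`

How much does the ring on C4 matter when two hydrogens pass from an alcohol to cyclopentanone? I start with the structures. The reaction is `C[C@@H:4](c1ccoc1)[OH:9].C1CC[C:8](=[O:2])C1>>C[C:4](c1ccoc1)=[O:9].C1CC[CH:8]([OH:2])C1`. The alcohol `C[C@H:4]([OH:9])c1ccoc1` has a 3-furyl group and a methyl group on C4. The alcohol `C[C@@H:4]([OH:9])c1ncco1` has an oxazol-2-yl group in that place. The ketone `O=C1CCCC1` is the partner in both. Both rings have five atoms. The 3-furyl ring holds one oxygen and joins C4 through a carbon one atom away from that oxygen. The oxazol-2-yl ring holds an oxygen and a nitrogen and joins C4 through the carbon between them.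

Now the bonds. H4 moves from C4 to C8. H9 moves from O9 to O2. Two bonds break, H4-C4 and O9-H9. Two form, H4-C8 and H9-O2. C4-O9 rises to a double bond, and C8-O2 drops to a single bond. The group that varies sits directly on C4, an atom that loses a bond. That is settled.

What does this one change do to the barrier? What happens at the transition state? Where does the step end? I take the barrier now, and the convention comes with it: the level is ωB97M-V/def2-TZVP//B3LYP-D3(BJ)/def2-SVP in the gas phase and the energies are given in electronic energy, unless something else is named; a barrier is counted from the separated molecules. Going from the 3-furyl member to the oxazol-2-yl member raises the barrier in electronic energy above the separated molecules at ωB97M-V/def2-TZVP//B3LYP-D3(BJ)/def2-SVP in the gas phase by 3.8 kcal/mol, from 27.8 kcal/mol to 31.6 kcal/mol.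

I note that and turn to the transition states. Bond orders are Wiberg bond orders in the IAO basis, at B3LYP-D3(BJ)/def2-SVP. I begin with H4-C4, the bond on the carbon that holds the ring. Then O9-H9, one atom further out. Then the two new bonds on the ketone, H4-C8 and H9-O2. How do these four stand in the 3-furyl member? At the transition state of the 3-furyl member, H4-C8, H9-O2, H4-C4 and O9-H9 are about equally far along. And in the oxazol-2-yl member? H4-C8, H9-O2, H4-C4 and O9-H9 are about equally far along at the transition state of the oxazol-2-yl member. I set the pair side by side: the two members are about the same in the mean share of their change in bond order that the four forming and breaking bonds have made, the share of its change in bond order that H4-C8 has made, the share of its change in bond order that H9-O2 has made, the share of its change in bond order that H4-C4 has made, the share of its change in bond order that O9-H9 has made and the synchronicity, all at the transition state. Where does the saddle point lie on the path? The transition state is central in both members.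

Next, the end of the step. Each side of the equation holds one ketone and one alcohol. How do the two sides compare in each member? The reaction energy in electronic energy between the separate, relaxed molecules of the two sides at ωB97M-V/def2-TZVP//B3LYP-D3(BJ)/def2-SVP in the gas phase for the 3-furyl member, 0.6 kcal/mol, is lower than that for the oxazol-2-yl member, 5.9 kcal/mol.

One look remains, at the barrier on the level of the geometries. The barrier in electronic energy above the separated molecules at B3LYP-D3(BJ)/def2-SVP in the gas phase for the oxazol-2-yl member, 21.6 kcal/mol, is higher than that for the 3-furyl member, 18.5 kcal/mol.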